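I start with the bonds that form and break, in this step: `[Pd:1]([Br:3])([C@H:5]([CH2:4]c1c(F)cc(-c2nc(C)cc(NC[C@H](CO)O)n2)cc1)C(OC)=O)<-[P:6](C(C)C)(C(C)C)C(C)C>>[PdH:1]<-1([Br:3])(<-[P:6](C(C)C)(C(C)C)C(C)C)<-[CH:4](c2ccc(cc2F)-c2nc(cc(NC[C@@H](O)CO)n2)C)=[CH:5]1C(=O)OC`

As drawn, Pd1-H4 forms, and C4-H4 breaks; C4 joins Pd1 as part of the bound alkene. Arrows mark ligand atoms that lend electrons to the metal, and neighbouring carbons with arrows are held side-on as one unit. What happens here is the loss of a beta hydrogen from a palladium alkyl to the metal. I look at the metal now. At the start Pd1 bears triisopropylphosphine and bromide. The drawing leaves it out, but at the start H4 and C4 are already held by Pd1, an agostic contact. C5 carries a methyl ester. C4 carries a benzene ring with a fluorine beside the point of attachment. Opposite that point sits a pyrimidine ring with a methyl group and an amino chain bearing two hydroxyl groups. Both geometries and energies were taken from OrbMol v2, a neural network potential.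

The forecaster, who saw the drawing, the type of step and a note on the start, and no number, took the start for a prepared agostic complex, with the C4-H4 bond already filling the site opposite bromide, and judged that most of the cost of opening a site had been paid. It reasoned that only a short migration of H4 from C4 to Pd1 remained, with C4 sliding toward the metal as the double bond to C5 formed. It saw palladium with a weak-field bromide as electrophilic and ready to accept the hydride, and the strongly donating phosphine as pushing the alkyl toward the alkene form. It held that the phosphine opposite C5 weakened the Pd1-C5 bond, which helped that bond turn into a side-on contact, and that the aryl on C4 conjugated with the growing double bond and stabilised the saddle. It granted that the electron-poor aryl made H4 a little less hydridic, a mild drag, and thought bromide a gentle partner opposite the hydride. It therefore settled on a small barrier and a saddle that was already nearly a hydride, with Pd1-H4 close to a full bond and C4-H4 stretched well past the agostic length.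

Now the calculation. OrbMol v2 approximates ωB97M-V/def2-TZVPD, and a small network trained at this level on like steps corrected its electronic energies. I take the energies on that footing. Counting starts at the first minimum, with gas-phase electronic energy. I get a 2.9 kcal/mol barrier for the climb. The barrier rests on a single initial conformer. The forecast of 5.0 kcal/mol for the barrier turned out 2.1 kcal/mol too high. Counted from the start, the final form is 1.0 kcal/mol higher. One barrier of the step, forward or back, is near the error of the method. The electronic energies include no zero-point energy, and a hydrogen moves in this step.

I follow the hydrogen first. C4-H4 moves from 1.21 Å before the step to 1.66 Å in the transition state. The guess for C4-H4 at the transition state, 1.50 Å, ended up 0.16 Å too short. Pd1-H4 passes from 1.56 Å in the transition state to 1.53 Å after the step. On Pd1-H4 at the saddle the forecaster gave 1.62 Å, which is 0.06 Å too long. I turn to the carbons. Pd1-C4 passes from 2.29 Å before the step to 2.24 Å at the transition state. Pd1-C5 is 2.05 Å before the step, 2.15 Å at the saddle and 2.24 Å after the step. C5-C4 is 1.49 Å before the step, 1.41 Å at the transition state and 1.37 Å after the step. I look around the metal again. Pd1-P6 moves from 2.35 Å before the step to 2.30 Å at the saddle point and to 2.26 Å after the step. At the saddle point Pd1-Br3 comes to 2.49 Å; it is 2.45 Å before the step and 2.53 Å after the step. At the start C5 stands across Pd1 from P6, at the end the former H4 from Br3, and no rearranged form was computed. At the end the two groups on the bound alkene stand on one side of the double bond. Just this step of the cycle was computed.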